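`O=[S:8](=O)([C@:2]1(c2cc(F)ccc2F)[CH2:5][C@H:6]([CH2:7][CH2:3][CH2:1]1)[CH2:4]CCC(=O)OC)c1ccc(cc1)Cl`

The ring carbons C2 and C6 keep their substituents and their configuration on both sides of this step: `O=[S:8](=O)([C@:2]1(c2cc(F)ccc2F)[CH2:5][C@H:6]([CH2:7][CH2:3][CH2:1]1)[CH2:4]CCC(=O)OC)c1ccc(cc1)Cl`. No bond forms or breaks: this is a cyclohexane ring moving out of its chair. The moving ring runs C6-C7-C3-C1-C2-C5 and closes back on C6. Coordinates and energies were produced by OrbMol v2, which is a neural network potential. C2 carries the sulfonyl S8, which bears a chlorophenyl group with its chlorine opposite the sulfur, and also a difluorophenyl group, with one fluorine beside the point of attachment and the other further round that ring. C6 carries C4, the start of a chain ending in a methyl ester. C5 stands between those two substituted carbons, while C7, C3 and C1 are bare methylene carbons. Which way does each group point at the start, and where does the ring go from there? C4 on C6 is equatorial and S8 on C2 is axial in the starting chair. The path starts from this chair, which need not be the lower one. The ring sets out as a chair and finishes as a boat-like form. How deep is the pucker at each point along the way? At the saddle point the ring's puckering amplitude comes to 0.59 Å; it is 0.52 Å in the chair and 0.69 Å in the boat-like form. The potential approximates ωB97M-V with def2-TZVPD. What does the step cost? Gas-phase electronic energy is meant, counted from the starting form. The ring crosses a 7.9 kcal/mol barrier. The barrier belongs to a single initial conformer. Counted from the start, the final form is 3.6 kcal/mol higher, with a barrier of 4.3 kcal/mol for the way back. The opposite chair lies beyond this step and was not computed.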